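`C/[N:7]=[C:5](\C)[O:8][C:4](=O)c1ccc([N+](=O)[O-])cc1`

A: The bond N7-C4 has to form and the bond O8-C4 has to break. In `C/[N:7]=[C:5](\C)[O:8][C:4](=O)c1ccc([N+](=O)[O-])cc1` the carbon C4, which carries the carbonyl oxygen and the ring with the nitro group, is bonded to O8; in `C[C:5](=[O:8])[N:7](C)[C:4](=O)c1ccc([N+](=O)[O-])cc1` it is bonded to N7. C5-O8 rises to a double bond, and C5-N7 drops to a single bond. N7 and C5 each keep their methyl group.

B: So the group on C4 passes from O8 to N7, across C5. Where does the saddle point for that come from?

A: The saddle point and the minima on both sides were optimised at B3LYP-D3(BJ)/def2-SVP. Every other level here is a single point on those geometries.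

B: Then two things are open. How high is the barrier at each level, and how far does the number differ from level to level? And what does the reaction energy come to?

A: First the convention. Unless something else is named, an energy here is an electronic energy at B3LYP-D3(BJ)/def2-SVP in the gas phase, and a barrier is counted from the reactant at its lowest located minimum.

B: Take the shifts before the barriers, one level after another.

A: Set against B3LYP-D3(BJ)/def2-SVP, M06-2X/6-31G(d)//B3LYP-D3(BJ)/def2-SVP raises the barrier, counted from the reactant at its lowest located minimum, by 4.0 kcal/mol, both in electronic energy in the gas phase.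

B: And the next level?

A: Set against B3LYP-D3(BJ)/def2-SVP, PBE0-D3(BJ)/def2-TZVP//B3LYP-D3(BJ)/def2-SVP lowers the barrier, counted from the reactant at its lowest located minimum, by 1.7 kcal/mol, both in electronic energy in the gas phase.

B: The remaining one?

A: Set against B3LYP-D3(BJ)/def2-SVP, ωB97X-D/def2-SVP//B3LYP-D3(BJ)/def2-SVP moves the barrier, counted from the reactant at its lowest located minimum, by 0.5 kcal/mol, which counts as about the same, both in electronic energy in the gas phase.

B: Now the barriers themselves, in the same order of levels. How high does the group on C4 have to climb on its way from O8 to N7?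

A: On the geometries optimised at B3LYP-D3(BJ)/def2-SVP, the saddle point's and those of the minima on both sides, the barrier in electronic energy above the reactant at its lowest located minimum in the gas phase comes to 20.3 kcal/mol at B3LYP-D3(BJ)/def2-SVP, 24.2 kcal/mol at M06-2X/6-31G(d), 18.6 kcal/mol at PBE0-D3(BJ)/def2-TZVP and 20.7 kcal/mol at ωB97X-D/def2-SVP.

B: That leaves the two ends of the step. What lies between `C/N=C(\C)OC(=O)c1ccc([N+](=O)[O-])cc1` and `CC(=O)N(C)C(=O)c1ccc([N+](=O)[O-])cc1`?

A: For this change the calculation finds a reaction energy in electronic energy between the separate, relaxed molecules of the two sides at B3LYP-D3(BJ)/def2-SVP in the gas phase that comes to -14.3 kcal/mol.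

B: And the other levels, in the same order?

A: Next stands a reaction energy in electronic energy between the separate, relaxed molecules of the two sides at M06-2X/6-31G(d)//B3LYP-D3(BJ)/def2-SVP in the gas phase that comes to -11.8 kcal/mol. Then comes a reaction energy in electronic energy between the separate, relaxed molecules of the two sides at PBE0-D3(BJ)/def2-TZVP//B3LYP-D3(BJ)/def2-SVP in the gas phase that comes to -13.4 kcal/mol. The remaining level gives a reaction energy in electronic energy between the separate, relaxed molecules of the two sides at ωB97X-D/def2-SVP//B3LYP-D3(BJ)/def2-SVP in the gas phase that comes to -15.2 kcal/mol.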